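`COc1cccc([C@:9]2(C)[CH2:2][C:5](=O)[O:7]2)c1`

C9 of `COc1cccc([C@:9]2(C)[CH2:2][C:5](=O)[O:7]2)c1` carries a methyl group and a benzene ring, and that benzene ring has a methoxy group meta to C9. C9 has no hydrogen and is drawn with a defined configuration. Its other two bonds run to the methylene carbon C2, with its two hydrogens, and to the ring oxygen O7. C5 stands between C2 and O7 and carries a carbonyl oxygen of its own. C9, C2, C5 and O7 make up a four-membered ring, and C5 with O7 forms the ester link inside it.

What stands on the other side of the arrow? One molecule becomes two: `COc1cccc([C:9](C)=[O:7])c1`, an aryl methyl ketone with its carbonyl group at C9, and `O=[C:5]=[CH2:2]`, the ketene, with C2 as its methylene end.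

As drawn, from left to right, this step is a [2+2] cycloreversion of a beta-lactone to a ketene and a carbonyl compound.

Which bonds are gone on the product side? C2-C9 breaks and O7-C5 breaks. The ring opens, and its atoms part as the pair C9 and O7 and the pair C2 and C5.

Which bonds are new? Each pair was already joined in the ring. C2-C5 rises to a double bond, and C9-O7 rises to a double bond.

Each reaction energy is taken between the separate, relaxed molecules of the two sides; the energies are electronic, in the gas phase; both levels are run on one set of geometries, from B3LYP-D3(BJ)/def2-SVP.

This step's reaction energy is 24.8 kcal/mol at M06-2X/def2-TZVP and 26.7 kcal/mol at ωB97M-V/def2-TZVP, a shift of +1.9 kcal/mol.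

Among the 167 steps counted for this class, shifts run from +1.0 kcal/mol to +2.1 kcal/mol in eight cases of ten, with a median of +1.6 kcal/mol; among those counted, this step lies inside that span.

With a further step of this class in hand, its reaction energy at M06-2X/def2-TZVP plus 1.6 kcal/mol stands for the one at ωB97M-V/def2-TZVP, with a margin of 0.6 kcal/mol, as far as that span reaches from the median; what the margin covers is the shift's spread among the counted steps, not the error of either level.

This step by the rule: 24.8 kcal/mol plus 1.6 kcal/mol comes to 26.4 kcal/mol, where ωB97M-V/def2-TZVP gives 26.7 kcal/mol, 0.3 kcal/mol away, inside the margin.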